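Every bond stays in place on both sides of the step, and each atom keeps its partners; you asked what moves, then, and what it costs. Both geometries and energies were computed with OrbMol v2, a neural network potential. Here is the pair: `FC(F)(F)c1c[cH:6][c:2](c(c1)Cl)[NH:5][C:3]([C@@H:7]([NH:1]C(c1c(O)ccc(Cl)c1)=O)C(C)C)=[O:4]`, case A, and `[NH:12]([C:11]([C@@H](O)c1ccccc1C(O)=[O:9])=[O:14])[c:13]1cccc(c1)/C=C/c1nc(C(C)C)cs1`, case B. Each shows a rotation around the carbon-nitrogen bond of an N-aryl amide. At the moving part the drawings read alike: a carbonyl carbon, C3 in case A and C11 in case B, holds an oxygen, O4 and O14, and is bonded to a nitrogen, N5 and N12, which carries a hydrogen, H5 and H12, and an aromatic ring through C2 and C13. Each carbonyl carbon also bears a stereocentre. The surroundings differ. In case A a ring carbon beside C2 holds a chlorine, and the stereocentre C7 carries N1, itself an amide nitrogen, along with an isopropyl group. In case B both ring carbons beside C13 hold hydrogens, and the stereocentre carries a hydroxyl group and a benzene ring whose carboxylic acid holds O9 as its carbonyl oxygen.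

Take the chlorinated amide first. In the form it leaves C2 of case A stands on the side of O4, and in the form it reaches H5 does. The dihedral angle O4-C3-N5-H5 of case A reads 91° at the transition state, against about -170° in the form it leaves and about -5° in the form it reaches. The torsion O4-C3-N5-C2 of case A reads -119° at the transition state, against about -15° in the form it leaves and about -160° in the form it reaches. C3-N5 of case A reads 1.44 Å at the transition state, against 1.37 Å in the form it leaves and 1.38 Å in the form it reaches. In the form it leaves the total of the bond angles around N5 of case A is 357°, at the transition state about 355°, in the form it reaches 356°. At the transition state C3-O4 of case A comes to 1.20 Å; it is 1.21 Å in the form it leaves and 1.21 Å in the form it reaches. The distance H5···N1 of case A is 2.2 Å in the form it leaves, 3.3 Å at the saddle and 3.9 Å in the form it reaches. A turn about N5-C2 of case A comes with the motion: at the transition state the tilt about N5-C2, counted from flat, of case A comes to about 45°; it is about 30° in the form it leaves and about 85° in the form it reaches. Gas-phase electronic energy is meant, counted from the first minimum. The motion crosses a saddle point 11.2 kcal/mol above the start for case A. Each barrier comes from one starting conformer only. The step of case A ends 2.5 kcal/mol above its start, with a return barrier of case A of 8.7 kcal/mol. The potential mimics ωB97M-V with def2-TZVPD.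

Turn now to the second drawing, where the same kinds of atoms do the same jobs. C13 and H12 of case B trade places: C13 is on the side of O14 in the form it leaves, H12 in the form it reaches. C11-N12 of case B is 1.35 Å in the form it leaves, 1.42 Å at the transition state and 1.35 Å in the form it reaches. The distance H12···O9 of case B moves from 1.9 Å through 2.5 Å at the saddle to 5.2 Å. C13-N12 of case B turns as well on the way. Its path runs over a 16.9 kcal/mol barrier for case B. Each molecule has one computed saddle point here, and more may exist. Counted from the start, the final form of case B is 4.1 kcal/mol higher. Case A passes over a barrier 5.7 kcal/mol lower than that of case B. Look again at the drawings: a trifluoromethyl group sits across the ring from C2, and a thiazole ring carrying an isopropyl group hangs on a vinyl link from the ring of C13. These molecules differ in more than the groups next to the axis.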